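`[N-:2]=[N+:1]=[O:6].COC(OC)[CH:9]=[C:5](C)C`

The bonds to be made, O6-C9 and N2-C5, join the labelled atoms of `[N-:2]=[N+:1]=[O:6].COC(OC)[CH:9]=[C:5](C)C>>COC(OC)[C@H:9]1[O:6][N:1]=[N:2][C:5]1(C)C`. As drawn, from left to right, this step is a 1,3-dipolar cycloaddition of nitrous oxide to an alkene. The nitrous oxide, `[N-:2]=[N+:1]=[O:6]`, is a chain of three atoms: N2 at one end with a formal negative charge, N1 in the middle with a formal positive charge, and O6 at the other end, double-bonded to N1. The alkene, `COC(OC)[CH:9]=[C:5](C)C`, has its double bond between C9 and C5. C9 carries one hydrogen and a carbon with two methoxy groups; C5 carries two methyl groups. No bond breaks outright, but O6-N1 drops to a single bond, and C9-C5 drops to a single bond. The product, `COC(OC)[C@H:9]1[O:6][N:1]=[N:2][C:5]1(C)C`, is a five-membered ring in which the formal charges are gone, C9 now bears O6 beside its hydrogen and its methoxy-bearing carbon, and C5 now bears N2 beside its two methyl groups. Counted from the separated molecules: electronic energies, gas phase, geometries from B3LYP-D3(BJ)/def2-SVP throughout. -6.9 kcal/mol: by so much this step's barrier moves from B3LYP/def2-SVP, 30.1 kcal/mol, to B3LYP-D3(BJ)/def2-SVP, 23.2 kcal/mol. In its class 284 steps are computed alike, median move -5.6 kcal/mol; eight of ten are found in the span from -6.5 kcal/mol to -4.7 kcal/mol: this step lies under the lower end of that span. The rule to carry over to a next step of this class computed alike: barrier at B3LYP/def2-SVP plus the class's median gives the barrier at B3LYP-D3(BJ)/def2-SVP, within 0.9 kcal/mol for eight of ten or more of the steps counted. Before anything is added, this step's two barriers stand 6.9 kcal/mol apart; the sum with the median, 24.5 kcal/mol, is 1.3 kcal/mol off, outside the allowance. This step is itself among the 284 steps counted.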